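Groups on the reacting carbons, in `CN(C)[C@H]1[C@H](C=O)[C@@:5]2(C)[N:3]=[N:6][C@@H:2]1[N:8]=[N:4]2>>CN(C)[C@H]1[C@H](C=O)[C:5](C)=[N:3][N:6]=[CH:2]1.[N:8]#[N:4]`: C5 carries a methyl group and C2 a hydrogen. The ring carbon bonded to C5 holds a formyl group, the ring carbon bonded to C2 holds a dimethylamino group, and those two carbons are bonded to each other. Besides that two-carbon link, C5 and C2 are joined through two nitrogen pairs: C5 to N3, N3 double-bonded to N6, and N6 to C2 on one side; C5 to N4, N4 double-bonded to N8, and N8 to C2 on the other. Now the change. C5-N4 breaks and N8-C2 breaks, and the N4 and N8 pair leaves as dinitrogen, its N4-N8 link now a triple bond. On the remaining nitrogen pair, C5-N3 rises to a double bond, C2-N6 rises to a double bond, and N6-N3 drops to a single bond. The organic product is a single six-membered ring of four carbons and two neighbouring nitrogens.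

We have computed 30 reactions of this reaction's class ourselves and counted them into a card (the numbers of one class's reactions, counted together); as drawn, each of them is a retro-Diels-Alder loss of dinitrogen from the bridged adduct of an azine and an alkene or allene; all of them start from the adduct of 3-methyl-1,2,4,5-tetrazine and an (E)-1,2-disubstituted alkene. Measured from the minimum at the reactant end of the path, every barrier here is an electronic energy at ωB97M-V/def2-TZVP//B3LYP-D3(BJ)/def2-SVP in the gas phase. From 11.4 kcal/mol to 13.0 kcal/mol run the middle eight tenths of the card's barriers; the median of all is 12.0 kcal/mol. As an estimate for a member left out, the median of the others has a mean absolute error of 0.6 kcal/mol; for 100% of the members it lies within two kcal/mol. Left out in its turn, this reaction is given 12.0 kcal/mol. Calculated, this reaction's barrier is 13.0 kcal/mol. The range of eight in ten of the card's barriers has this one at its upper edge, within 0.1 kcal/mol of that end. Estimate and calculation lie 1.0 kcal/mol apart, the estimate too low; on the mean the card errs by 0.6 kcal/mol, so this miss is the larger. For the two breaking bonds the card keeps two counts: one of the shorter and one of the longer in each reaction; at the saddle point, the shorter breaking bond (N8-C2 here) measures 1.77 Å to 1.81 Å in eight of ten of the card's reactions, 1.79 Å by the card's estimate and 1.78 Å in the calculation; the longer breaking bond (C5-N4 here) measures 1.81 Å to 1.85 Å in eight of ten of the card's reactions, 1.83 Å by the card's estimate and 1.86 Å in the calculation.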